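Which bonds are made and which broken is read from the named atoms of `[H]/N=[CH:3]/[CH:5](C)[CH:9]=[O:1].C[OH:6]>>[H]/N=[CH:3]/[CH:9]([OH:1])[CH:5](C)[O:6]C`. What changes in this step is this: a carbon-carbon bond forms, a carbon-oxygen bond forms, a hydrogen-oxygen bond forms, a carbon-carbon bond breaks, a hydrogen-oxygen bond breaks and a carbon-oxygen double bond becomes a single bond; the class of this step holds steps that start from two molecules, taken from a public data set and computed anew, that share one pattern of such changes with it. The sorting looks at the changing bonds and at which of them share an atom, at nothing beyond in the molecules; the members hold up to 10 non-hydrogen atoms. One reactant is an open chain of three carbons. C5 stands in the middle and bears a methyl group and a hydrogen. C3, at one end, is an imine carbon: it bears a hydrogen and a double bond to a nitrogen that carries a hydrogen of its own. C9, at the other end, is an aldehyde carbon, with a hydrogen and a double bond to O1. The other reactant is methanol, whose O6 bears a methyl group and H6. On the carbon chain, C5-C3 breaks and C9-C3 forms, which carries C3 across from C5 to C9. Methanol is split in the same step: O6-H6 breaks, C5-O6 forms at the carbon that gives up C3, and O1-H6 forms at the oxygen of the former aldehyde, where C9-O1 drops to a single bond. At the saddle point the reacting atoms C3, C5, O6, H6, O1 and C9 make up a ring of six atoms. In the product C9 bears C3 and a hydroxyl group, and C5 bears a methoxy group. Barriers from the separated molecules, in electronic energy, in the gas phase, on geometries optimised at B3LYP-D3(BJ)/def2-SVP. This step's barrier is 65.8 kcal/mol at M06-2X/def2-TZVP and 65.1 kcal/mol at ωB97M-V/def2-TZVP: it moves by -0.7 kcal/mol. The class's own record, 33 steps computed alike: a median move of -0.2 kcal/mol, eight of ten from -0.8 kcal/mol to +0.6 kcal/mol: this step lies inside that span. In the median the class hardly moves, by -0.2 kcal/mol: what matters is the allowance; for a next step of this class computed alike, add the class's median to its barrier at M06-2X/def2-TZVP and allow 0.8 kcal/mol either way for the barrier at ωB97M-V/def2-TZVP: in the class itself that held for eight of ten or more of the steps. On this step itself the barrier at M06-2X/def2-TZVP lies 0.7 kcal/mol from the one at ωB97M-V/def2-TZVP; the median added brings it to 65.6 kcal/mol, 0.5 kcal/mol away: within the allowance. This step is itself among the 33 steps counted.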